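`C/[N+:2]([CH2-:3])=[CH:6]\C#N.COC[C:8]#[CH:5]`

Let us start at the board with the bonds. C6-C5 forms and C3-C8 forms, and with these two new bonds the carbons of `C/[N+:2]([CH2-:3])=[CH:6]\C#N` on either side of N2 are joined to the two alkyne carbons of `COC[C:8]#[CH:5]`. C6 carries the cyano group, C3 is the methylene end with the formal negative charge, and N2 between them carries the formal positive charge and a methyl group. On the alkyne, C5 is the terminal carbon with its hydrogen, and C8 bears the methoxymethyl group. The C5-C8 triple bond drops to a double bond, and the N2-C6 double bond drops to a single bond. What we draw at the end is `COC[C:8]1=[CH:5][C@@H:6](C#N)[N:2](C)[CH2:3]1`, a five-membered ring.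

Now the question we really want to discuss. There is one saddle point between these structures, yet how many different numbers can we honestly call its barrier? How high is each, and which way does each correction push? We need a convention before we write anything down: what follows is electronic energy at ωB97M-V/def2-TZVP on geometries from B3LYP-D3(BJ)/def2-SVP in the gas phase wherever nothing else is named, with each barrier counted from the separated molecules.

In that convention the saddle point stands at a 1.3 kcal/mol barrier in electronic energy above the separated molecules at ωB97M-V/def2-TZVP//B3LYP-D3(BJ)/def2-SVP in the gas phase. This is the bare quantity, nuclei clamped, and we go on from it one layer at a time.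

The first layer is the zero-point energy. It is the vibrational energy that a molecule keeps even in its lowest state, since the nuclei are never at rest in their wells. With it included, we get a 2.5 kcal/mol barrier in electronic energy with zero-point energy above the separated molecules at ωB97M-V/def2-TZVP//B3LYP-D3(BJ)/def2-SVP in the gas phase.

Next comes the thermal layer, where we find that going from electronic energy to enthalpy at B3LYP-D3(BJ)/def2-SVP in the gas phase moves the barrier, counted from the separated molecules, by 0.8 kcal/mol, which counts as about the same. The value itself is a 2.1 kcal/mol barrier in enthalpy above the separated molecules at ωB97M-V/def2-TZVP//B3LYP-D3(BJ)/def2-SVP in the gas phase.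

Then the free energy, and here the board changes. As for this layer, going from electronic energy to free energy (harmonic, 1 atm) at B3LYP-D3(BJ)/def2-SVP in the gas phase raises the barrier, counted from the separated molecules, by 13.4 kcal/mol. For the same saddle point we now write a 14.7 kcal/mol barrier in free energy (harmonic, 1 atm) above the separated molecules at ωB97M-V/def2-TZVP//B3LYP-D3(BJ)/def2-SVP in the gas phase.

What happens if the softest vibrations are handled differently? With that treatment the calculation returns a 15.5 kcal/mol barrier in free energy (low modes after Grimme, 1 atm) above the separated molecules at ωB97M-V/def2-TZVP//B3LYP-D3(BJ)/def2-SVP in the gas phase.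

The remaining choice is the standard state. Keeping the harmonic treatment, we have a 12.8 kcal/mol barrier in free energy (harmonic, 1 M) above the separated molecules at ωB97M-V/def2-TZVP//B3LYP-D3(BJ)/def2-SVP in the gas phase. With both choices changed, the entry at the bottom of our board is a 13.6 kcal/mol barrier in free energy (low modes after Grimme, 1 M) above the separated molecules at ωB97M-V/def2-TZVP//B3LYP-D3(BJ)/def2-SVP in the gas phase.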